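First sight of the step: `C[C:4](O)([C:3](O)=[O:1])[C:9](=O)O>>C/[C:4](O)=[C:3](/O)[O:1][C:9](=O)O`.

The forecaster pictured the carboxyl carbon C9 migrating from C4 to the carbonyl oxygen O1 of the neighbouring carboxyl group.

What must change can be read off the drawing. C4 carries a methyl group, a hydroxyl group and two carboxyl groups, one through C3 and one through C9. C4-C9 breaks and C9-O1 forms. C3-O1 drops to a single bond, and C4-C3 rises to a double bond. The hydroxyl groups on C4 and C3 stay where they are. The product therefore has a carbon-carbon double bond carrying two hydroxyl groups, and C9 keeps its carbonyl oxygen and its own hydroxyl group. The reacting atoms C4, C3, O1 and C9 form a ring of four atoms at the transition state.

How costly should this step be? The forecaster judged a four-centre shift from carbon to oxygen to be costly by nature. It thought the migrating carbon would favour an oxygen lone pair. It reasoned, mistakenly, that the small ring would force the breaking and forming bonds to lie nearly parallel, when in fact they meet at an angle at C9, and it argued that overlap would be poor at the transition state. It thought the hydroxyl and methyl groups on C4 should help the developing double bond. Even so, the forecaster expected a costly climb for one molecule acting alone.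

Where should the transition state sit, and how long should its partial bonds be? The forecaster reasoned that a product lying uphill should draw the transition state toward the product side. It argued that the ring of four atoms should keep both partial bonds long and of similar extent. The forecaster guessed one length for the breaking C4-C9 bond and another for the forming C9-O1 bond. The forecaster concluded that the transition state would be central.

How high is the climb? Unless something else is named, an energy here is an electronic energy at ωB97M-V/def2-TZVP on geometries from B3LYP-D3(BJ)/def2-SVP in the gas phase, and a barrier is counted from the minimum at the reactant end of the path. The saddle point on this path has a single imaginary frequency of 615i cm-1. With the saddle point and the minima on both sides kept as optimised at B3LYP-D3(BJ)/def2-SVP, the barrier in electronic energy above the minimum at the reactant end of the path in the gas phase comes to 68.3 kcal/mol at B3LYP-D3(BJ)/def2-SVP, 67.5 kcal/mol at M06-2X/def2-TZVP and 67.8 kcal/mol at ωB97M-V/def2-TZVP. The blind forecast of 48.0 kcal/mol for the barrier in electronic energy above the minimum at the reactant end of the path at ωB97M-V/def2-TZVP//B3LYP-D3(BJ)/def2-SVP in the gas phase was 19.8 kcal/mol too low. The path closes with a 24.2 kcal/mol reaction energy in electronic energy between the minima at the two ends of the path at ωB97M-V/def2-TZVP//B3LYP-D3(BJ)/def2-SVP in the gas phase.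

How long are the two partial bonds? The path begins with C4-C9 measuring 1.53 Å at the reactant end of the path. The optimised saddle point has C4-C9 measuring 2.05 Å at the transition state. The forecast of 2.10 Å for C4-C9 was 0.05 Å too long, which counts as a hit. The path ends with C9-O1 measuring 1.35 Å at the product end of the path. The saddle point shows C9-O1 measuring 1.59 Å at the transition state. The forecast of 1.92 Å for C9-O1 was 0.33 Å too long.

What happens to the charges of the two atoms that meet? By bond order is meant the Wiberg bond order in the IAO basis, by charge the IAO charge, at B3LYP-D3(BJ)/def2-SVP. The carbon that moves carries C9 with a charge of 0.52 e at the reactant end of the path and then C9 with a charge of 0.59 e at the transition state. The oxygen that receives it carries O1 with a charge of -0.43 e at the reactant end of the path and then O1 with a charge of -0.36 e at the transition state.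

Do the breaking and forming bonds change as one event? Along the path the bonds change in one stage, and along the path C9-O1 and C4-C9 change together. In the motion across the saddle point, of the stretching of the two forming and breaking bonds in the imaginary mode, C9-O1 makes up 50%.

How far have the bonds come at the top of the path? The saddle point holds C9-O1 with a bond order of 0.63 at the transition state and C4-C9 with a bond order of 0.36. The other two bonds of the ring stand at C4-C3 with a bond order of 1.21 and C3-O1 with a bond order of 1.25. The two forming and breaking bonds have made 61% of their change in bond order on average, with a synchronicity of 1.00 at the transition state. The blind forecast that the transition state would be central does not hold: this is a late transition state.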